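In `C[C:5]1(C)[CH:9]=[CH:1][C:7](Oc2ccccc2)=[CH:4][S:3]1` and `CC[C:7]1=[CH:4][S:3][C:5](C)(C)[CH:9]=[CH:1]1` the six-membered ring holds S3 bonded to C5, and C5 carries two methyl groups. S3 is also bonded to C4, and C4 to C7, the carbon that bears the one group that differs: a phenoxy group in the phenoxy member, an ethyl group in the ethyl member. The step as drawn for the phenoxy member is `C[C:5]1(C)[CH:9]=[CH:1][C:7](Oc2ccccc2)=[CH:4][S:3]1>>C[C:5](C)=[CH:9]/[CH:1]=[C:7](/Oc1ccccc1)[CH:4]=[S:3]`. S3-C5 breaks, and the ring opens to a chain with a thioaldehyde at C4 and an isopropylidene end at C5. S3-C4 rises to a double bond, C5-C9 rises to a double bond, C1-C7 rises to a double bond, C9-C1 drops to a single bond and C7-C4 drops to a single bond. C7 lies on neither end of the breaking bond; it stands next to C4, a neighbour of S3.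

From the structures, the ethyl group would be expected to serve as an inert reference. The forecaster reasoned that the oxygen on C7 would push electron density toward the thioaldehyde taking shape at C4, a mistaken premise, since the oxygen's donation shifts from C4 to C1 as the ring opens. On that premise, it reasoned that the open form should gain more from the push than the ring. It reasoned that the transition state should come down along with the energy of opening. The forecaster reasoned that both members would share the cost of breaking the carbon-sulfur bond, and it guessed a figure for the gap. The forecaster expected the phenoxy member to have the lower barrier.

What follows is electronic energy at ωB97M-V/def2-TZVP on geometries from B3LYP-D3(BJ)/def2-SVP in the gas phase wherever nothing else is named, with each barrier counted from the reactant at its lowest located minimum. As to direction, the blind forecast that the phenoxy member would have the lower barrier holds: the barrier in electronic energy above the reactant at its lowest located minimum at ωB97M-V/def2-TZVP//B3LYP-D3(BJ)/def2-SVP in the gas phase for the phenoxy member, 31.2 kcal/mol, is lower than that for the ethyl member, 32.9 kcal/mol. The blind forecast of 1.5 kcal/mol for the gap by which the phenoxy member would lie below the other, both barriers taken in electronic energy above the reactant at its lowest located minimum at ωB97M-V/def2-TZVP//B3LYP-D3(BJ)/def2-SVP in the gas phase, came out 0.2 kcal/mol too small, which counts as a hit. In the calculation, the barrier in electronic energy above the reactant at its lowest located minimum at ωB97M-V/def2-TZVP//B3LYP-D3(BJ)/def2-SVP in the gas phase of the phenoxy member lies 1.7 kcal/mol below that of the ethyl member.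

The next thing to examine is each member's transition state. By bond order is meant the Wiberg bond order in the IAO basis, at B3LYP-D3(BJ)/def2-SVP. The one bond drawn as breaking is S3-C5, and at the saddle point the share of its change in bond order that S3-C5 has made at the transition state of the ethyl member, 74%, and that at the transition state of the phenoxy member, 70%, are about the same. On the position along the path, the transition state is late in both members. The step ends at the open chain, and the reaction energy in electronic energy between the separate, relaxed molecules of the two sides at ωB97M-V/def2-TZVP//B3LYP-D3(BJ)/def2-SVP in the gas phase for the phenoxy member, 19.3 kcal/mol, is higher than that for the ethyl member, 17.5 kcal/mol. With the method of the geometries, the barrier in electronic energy above the reactant at its lowest located minimum at B3LYP-D3(BJ)/def2-SVP in the gas phase for the ethyl member, 24.5 kcal/mol, is higher than that for the phenoxy member, 22.9 kcal/mol.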